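`Brc1c2cc(ccc2oc1-c1c(cccc1)-c1n[nH]nn1)Cn1c(CCCC)n[c:5]([Cl:7])c1C(N)=O.C[NH:3]C`

The bonds at issue are C5-N3 and C5-Cl7, in the step `Brc1c2cc(ccc2oc1-c1c(cccc1)-c1n[nH]nn1)Cn1c(CCCC)n[c:5]([Cl:7])c1C(N)=O.C[NH:3]C>>CCCCc1n[c:5]([NH+:3](C)C)c(n1Cc1cc2c(c(-c3ccccc3-c3nn[nH]n3)oc2cc1)Br)C(N)=O.[Cl-:7]`. C5-N3 forms and C5-Cl7 breaks. The change drawn is an attack by a neutral amine at a chlorine-bearing heteroaryl carbon. Read off the drawing, C5 is a ring carbon: it is bonded to a ring nitrogen and to the ring carbon that carries the carboxamide group, and it bears Cl7. N3 is the nitrogen of the dimethylamine, with two methyl groups and one hydrogen. In the drawn product N3 keeps those three substituents, bears a positive formal charge and is bonded to C5, while Cl7 stands alone as chloride with a negative formal charge. The remainder of the substrate is drawn unchanged on both sides.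

How high does the saddle point between these two sides lie? Is that height one number, or does it depend on the kind of energy and on the zero chosen?

Numbers mean gas-phase electronic energy, measured from the separate molecules, unless said otherwise. Behind the coordinates and energies stands the neural network potential OrbMol v2. For the attack on C5 the computation returns a barrier of 23.2 kcal/mol, in electronic energy, above the separated molecules. One starting conformer lies behind the barrier.

What becomes of that height once vibrations enter? In the treatment of low modes after Grimme, each vibration's entropy lies between that of a harmonic oscillator and that of a free rotor, closer to the rotor the softer the vibration, while zero-point energy and enthalpy stay harmonic. The same saddle point then shows a barrier of 37.5 kcal/mol, in free energy (298 K, 1 atm, low modes treated after Grimme), above the separate molecules. Free energy in place of electronic energy raises the barrier counted from the isolated molecules by 14.3 kcal/mol.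

Two partners stand on the reactant side, and that opens a second choice of zero: they can be taken apart, or lying together in one minimum. In that second picture the step shows a barrier of 28.5 kcal/mol, in electronic energy, above the complex of both partners. From the two partners' complex the electronic barrier is 5.3 kcal/mol higher than from the separate molecules. The free-energy counterpart is a barrier of 30.9 kcal/mol, in free energy, above the complex of both partners.

What of the product side? The step has a -19.1 kcal/mol reaction energy, in electronic energy, between the minima at either end, with the products together as an ion pair (from the complex, not from the isolated molecules). The potential approximates ωB97M-V in def2-TZVPD. A correction fitted to DFT on similar steps lowered the energy of the saddle point by three tenths of a kcal/mol.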